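`C[C:4]#[N+:7][O-:3].FC(F)(F)[N:5]=[CH2:8]`

A methyl group sits on C4 of the nitrile oxide and a trifluoromethyl group on N5 of the imine, in the reaction as drawn: `C[C:4]#[N+:7][O-:3].FC(F)(F)[N:5]=[CH2:8]>>C[C:4]1=[N:7][O:3][CH2:8][N:5]1C(F)(F)F`. The step drawn here, read from left to right, is a 1,3-dipolar cycloaddition of a nitrile oxide to an imine.

The nitrile oxide `C[C:4]#[N+:7][O-:3]` brings three reacting atoms in a chain: C4, N7 and O3. C4 is joined to N7 by a triple bond and N7 to O3 by a single bond; the formal positive charge stands on N7 and the formal negative charge on O3. The methyl group is the sole substituent of this chain, and N7 and O3 bear nothing else. The imine `[CH2:8]=[N:5]C(F)(F)F` brings the two atoms of its double bond, N5 and C8. C8 is a methylene end with two hydrogens and carries no other group. N5 bears the trifluoromethyl group, whose three fluorines stand on the carbon attached to N5; that carbon is itself a spectator.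

Two bonds form between the two molecules: C4-N5 joins the carbon end of the nitrile oxide to the nitrogen of the imine, and O3-C8 joins its oxygen end to the methylene carbon. C4-N7 drops to a double bond and N5-C8 drops to a single bond. N7-O3 is drawn as a single bond on both sides of the arrow. In the transition state the reacting atoms form a ring of five atoms. The product `C[C:4]1=[N:7][O:3][CH2:8][N:5]1C(F)(F)F` is drawn uncharged and holds a new five-membered ring; in it C4 bears the methyl group and a double bond to N7, N5 the trifluoromethyl group, and C8 its two hydrogens.

On geometries from B3LYP-D3(BJ)/def2-SVP throughout: electronic energies in the gas phase, with barriers from the separated molecules. From B3LYP-D3(BJ)/def2-SVP to B3LYP-D3(BJ)/def2-TZVP this step's barrier goes from 5.0 kcal/mol to 8.1 kcal/mol: by +3.1 kcal/mol. Its class, 57 steps computed alike, has a median of +3.1 kcal/mol for that change, with eight of ten from +2.1 kcal/mol to +4.2 kcal/mol: this step lies inside that span. For a next step of this class computed alike: add the class's median to the barrier at B3LYP-D3(BJ)/def2-SVP and allow for 1.1 kcal/mol: in eight of ten or more of these steps the sum lay that near the barrier at B3LYP-D3(BJ)/def2-TZVP. For this step the sum is 8.1 kcal/mol and the barrier at B3LYP-D3(BJ)/def2-TZVP 8.1 kcal/mol: 0.0 kcal/mol apart, within the allowance; taken as it is, the barrier at B3LYP-D3(BJ)/def2-SVP misses that at B3LYP-D3(BJ)/def2-TZVP by 3.1 kcal/mol; this step is one of the 57 steps counted.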